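The ring of atoms in which the bonds change has four members at the saddle point of the step `C=C[CH:7]=[CH2:5].C=[CH:6][OH:1]>>C=C[CH:7]([CH2:5][OH:1])[CH:6]=C`. The bonds that change in this step: a carbon-carbon bond forms, a carbon-oxygen bond forms, a carbon-oxygen bond breaks and a carbon-carbon double bond becomes a single bond; the members of its class, steps that start from two molecules, drawn from a public data set and recomputed here, share this pattern. Membership goes by the changing bonds and by which of them share an atom, not by what else the molecules bear; the largest member has 10 non-hydrogen atoms.

One molecule is butadiene, an unbranched chain of four carbons with two carbon-carbon double bonds. The double bond that reacts is C7-C5, at one end of the chain. C5 is the methylene end, bearing two hydrogens besides its link to C7. C7 is the next carbon inward, and it bears one hydrogen and a vinyl group, which holds the other double bond of the diene. The partner molecule is vinyl alcohol, a chain of two carbons joined by one double bond. Its reacting carbon, C6, bears one hydrogen, the hydroxyl oxygen O1 and, through the double bond, a terminal methylene group; O1 bears one hydrogen. Between these two molecules, C6-C7 forms and links the inner diene carbon to the alcohol carbon. O1-C5 forms and links the oxygen to the methylene end. O1-C6 breaks, and C7-C5 drops to a single bond. What is new in the product, `C=C[CH:7]([CH:6]=C)[CH2:5][OH:1]`, is a carbon C5 bearing the hydroxyl group and two hydrogens, attached to a carbon C7 that now bears one hydrogen and two vinyl groups, one from each starting molecule.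

In this class two molecules meet at the saddle point; its barriers here are measured from the separated molecules, at B3LYP-D3(BJ)/def2-SVP, on that level's own geometries and harmonic frequencies, each gas ideal at 1 atm, 298.15 K. To the electronic barrier are added the changes in zero-point energy and thermal enthalpy and the entropy term, which is minus the temperature times the change in entropy. A correction of +10.1 kcal/mol leads from this step's barrier of 68.9 kcal/mol in electronic energy to 79.0 kcal/mol in free energy. The entropy term alone comes to +11.1 kcal/mol: at the saddle point two molecules move as one unit, and free motion has turned into vibration. Over 170 counted steps of the class: a median correction of +12.6 kcal/mol, +9.8 kcal/mol to +14.2 kcal/mol for four in five; this step's correction lies inside that range. With 12.6 kcal/mol added, the electronic barrier met the barrier in free energy within 2.8 kcal/mol in at least four of five counted steps; the same serves for a further step of the class. Checked on this step itself: 81.5 kcal/mol from the rule, 79.0 kcal/mol from the calculation, a distance of 2.5 kcal/mol, inside the margin.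

How often such an estimate holds was counted on some computed cases of the class; for further cases it may hold less often.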